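What sits on the atoms that react? The step is drawn as `CO/[CH:4]=[CH:1]/[C:6]([Si](C)(C)C)=[CH:7]\[CH3:2]>>CO[CH2:4]/[CH:1]=[C:6](/[Si](C)(C)C)[CH:7]=[CH2:2]`. C4 carries the methoxy group, C1 stands between C4 and C6, C6 carries the trimethylsilyl group, C7 joins C6 to C2, and C2 is the methyl carbon that holds H2. What must change? H2-C2 breaks and H2-C4 forms. C2-C7 rises to a double bond, C6-C1 rises to a double bond, C7-C6 drops to a single bond and C1-C4 drops to a single bond.

The step drawn here, read from left to right, is a [1,5]-sigmatropic hydrogen shift.

What should this cost, judged from the structures alone? The forecaster reasoned that an open-chain diene would have to adopt a less favourable folded conformation. It expected the hydrogen to sit roughly midway between two carbons, with little charge separation to exploit. The forecaster thought the methoxy group on C4 would ease the barrier slightly. It judged the trimethylsilyl group on C6 to be mostly a spectator. And the balance between the two ends? The forecaster reasoned, mistakenly, that the product would give up an alkyl substituent on a double bond; in fact each diene has one, the methyl on C7 in the reactant and the methoxymethyl on C1 in the product. It expected the methoxy group to lose its donor conjugation as well. The forecaster concluded that the product should lie above the reactant.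

A figure needs its terms stated before it can answer anything. What follows is electronic energy at ωB97M-V/def2-TZVP on geometries from B3LYP-D3(BJ)/def2-SVP in the gas phase, with each barrier counted from the reactant at its lowest located minimum, wherever nothing else is named. How high is the climb, then? For this saddle point the calculation arrives at a barrier that comes to 41.4 kcal/mol in electronic energy above the reactant at its lowest located minimum at ωB97M-V/def2-TZVP//B3LYP-D3(BJ)/def2-SVP in the gas phase. The blind forecast of 34.0 kcal/mol for the barrier in electronic energy above the reactant at its lowest located minimum at ωB97M-V/def2-TZVP//B3LYP-D3(BJ)/def2-SVP in the gas phase was 7.4 kcal/mol too low.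

Does the count depend on where it starts? A second starting point exists: the minimum at the reactant end of the path. The climb from it is a barrier that comes to 41.4 kcal/mol in electronic energy above the minimum at the reactant end of the path at ωB97M-V/def2-TZVP//B3LYP-D3(BJ)/def2-SVP in the gas phase.

What happens to the figure when the structures stay fixed and only the level changes? Level after level on the same structures (the saddle point and the minima on both sides, from B3LYP-D3(BJ)/def2-SVP), the barrier in electronic energy above the reactant at its lowest located minimum in the gas phase reads 37.7 kcal/mol at B3LYP-D3(BJ)/def2-SVP, 39.7 kcal/mol at B3LYP/6-31G(d), 41.0 kcal/mol at M06-2X/6-311+G(d,p), 40.4 kcal/mol at ωB97X-D/def2-SVP and 41.4 kcal/mol at ωB97M-V/def2-TZVP. How far does each stand from the level that supplied the geometries? For one comparison, set against B3LYP-D3(BJ)/def2-SVP, B3LYP/6-31G(d)//B3LYP-D3(BJ)/def2-SVP raises the barrier, counted from the reactant at its lowest located minimum, by 2.0 kcal/mol; both barriers are in electronic energy in the gas phase. A second comparison: set against B3LYP-D3(BJ)/def2-SVP, M06-2X/6-311+G(d,p)//B3LYP-D3(BJ)/def2-SVP raises the barrier, counted from the reactant at its lowest located minimum, by 3.3 kcal/mol; both barriers are in electronic energy in the gas phase. And a third: set against B3LYP-D3(BJ)/def2-SVP, ωB97X-D/def2-SVP//B3LYP-D3(BJ)/def2-SVP raises the barrier, counted from the reactant at its lowest located minimum, by 2.7 kcal/mol; both barriers are in electronic energy in the gas phase.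

Does a continuum around the molecule move the count? Take one solvent with two models. With the one, going from the gas phase to a conductor-like polarizable continuum model of acetonitrile at B3LYP-D3(BJ)/def2-SVP, in electronic energy, moves the barrier, counted from the reactant at its lowest located minimum, by 0.3 kcal/mol: the two values count as about the same. With the other, going from the gas phase to the SMD (solvation model based on density) continuum model of acetonitrile at B3LYP-D3(BJ)/def2-SVP, in electronic energy, moves the barrier, counted from the reactant at its lowest located minimum, by 0.4 kcal/mol: the two values count as about the same. A second solvent gets the same two questions. Here going from the gas phase to a conductor-like polarizable continuum model of toluene at B3LYP-D3(BJ)/def2-SVP, in electronic energy, moves the barrier, counted from the reactant at its lowest located minimum, by 0.2 kcal/mol: the two values count as about the same. The companion model adds a last answer: going from the gas phase to the SMD (solvation model based on density) continuum model of toluene at B3LYP-D3(BJ)/def2-SVP, in electronic energy, moves the barrier, counted from the reactant at its lowest located minimum, by 0.3 kcal/mol: the two values count as about the same.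

Where does the step lead? The step carries a 6.9 kcal/mol reaction energy in electronic energy between the reactant and the product, each at its lowest located minimum at ωB97M-V/def2-TZVP//B3LYP-D3(BJ)/def2-SVP in the gas phase. The path has a 6.9 kcal/mol reaction energy in electronic energy between the minima at the two ends of the path at ωB97M-V/def2-TZVP//B3LYP-D3(BJ)/def2-SVP in the gas phase. The calculation also gives an 8.4 kcal/mol reaction energy in electronic energy between the minima at the two ends of the path at B3LYP-D3(BJ)/def2-SVP in the gas phase. The blind forecast of 4.0 kcal/mol for the reaction energy in electronic energy between the reactant and the product, each at its lowest located minimum at ωB97M-V/def2-TZVP//B3LYP-D3(BJ)/def2-SVP in the gas phase was 2.9 kcal/mol too low.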